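In the reaction `COC(=O)C[C:2]#[N+:4][S-:9].CO[CH:6]=[CH2:5]>>COC(=O)C[C:2]1=[N:4][S:9][CH2:5][C@@H:6]1OC`, a methylene group carrying a methyl ester sits on C2 of the nitrile sulfide, and a methoxy group sits on C6 of the alkene. As drawn, from left to right, this step is a 1,3-dipolar cycloaddition of a nitrile sulfide to an alkene. One reactant, `COC(=O)C[C:2]#[N+:4][S-:9]`, has a triple bond between C2 and N4, a formal positive charge on N4 and a formal negative charge on S9. The atoms C2, N4 and S9 make up a three-atom chain, and its two ends, C2 and S9, are the atoms that take up new bonds. The other reactant, `[CH2:5]=[CH:6]OC`, is methyl vinyl ether, with a double bond between C6 and C5; C5 is its unsubstituted methylene end. The product, `COC(=O)C[C:2]1=[N:4][S:9][CH2:5][C@@H:6]1OC`, is a single molecule with a five-membered ring and no formal charges. Two bonds form: C2-C6 joins the nitrile carbon to the carbon bearing the methoxy group, and S9-C5 joins the sulfur to the methylene end. C2-N4 drops to a double bond, and C6-C5 drops to a single bond. The methoxy group ends up on a ring carbon directly bonded to C2, and that carbon, C6, is a stereocentre drawn in one configuration. Energies, geometries and harmonic frequencies alike come from B3LYP-D3(BJ)/def2-SVP, gas phase; both reaction energies are taken between the separate, relaxed molecules of the two sides, the reactant side's energy being taken off the product side's; in this class two molecules become one; free energies are for ideal gases at 298.15 K, each species at 1 atm. For this step the calculation gives a reaction energy of -43.4 kcal/mol in electronic energy and of -24.6 kcal/mol in free energy: its correction is +18.8 kcal/mol. +16.2 kcal/mol is the entropy term by itself: two freely moving molecules have become one, which trades translation and rotation for vibration; beside the entropy term stands +2.6 kcal/mol of zero-point energy and thermal enthalpy. Whatever the class, over 22,021 computed steps in which two molecules become one, the largest with 28 non-hydrogen atoms, the middle one of the corrections is +18.1 kcal/mol; four in five stay between +16.1 kcal/mol and +19.7 kcal/mol; for a similar step of a class not counted here: add 18.1 kcal/mol to its electronic reaction energy; margin 2.0 kcal/mol. That count is mostly of cycloadditions, though, and a whole class of any kind can lie outside its margin, often at about 15 kcal/mol. Narrowed to this class (792 counted steps) the median correction is +17.5 kcal/mol and four in five fall between +16.2 kcal/mol and +18.8 kcal/mol; the step told here stands at the upper end of that range. The reaction energy in free energy of a further step of this class is estimated by its electronic reaction energy plus 17.5 kcal/mol, the margin being 1.3 kcal/mol, as far as that range reaches from the median; what the margin covers is the correction's spread, not the error of a reaction energy. The coarser rule, worked on this step, gives -25.3 kcal/mol where the calculation has -24.6 kcal/mol: 0.7 kcal/mol apart, inside the coarser rule's margin of 2.0 kcal/mol. By the class's rule the estimate is -43.4 kcal/mol plus 17.5 kcal/mol, or -25.9 kcal/mol: a gap of 1.3 kcal/mol to the computed -24.6 kcal/mol, inside that rule's margin of 1.3 kcal/mol; of the two the rule by the count of molecules lands nearer.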